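`O=c1o[cH:6][cH:9][cH:8][cH:5]1.c1ccc([CH:3]=[CH2:4])nc1>>O=C1O[C@H:6]2[CH:9]=[CH:8][C@@H:5]1[C@H:3](c1ccccn1)[CH2:4]2`

`O=c1o[cH:6][cH:9][cH:8][cH:5]1.C1CC1[CH:3]=[CH2:4]>>O=C1O[C@@H:6]2[CH:9]=[CH:8][C@H:5]1[C@@H:3](C1CC1)[CH2:4]2`

Read from left to right, both reactions drawn here are of one class: each is a Diels-Alder reaction of a 2-pyrone with an alkene.

A single group separates the two reactions: the substituent on C3 of the alkene is a 2-pyridyl ring in the 2-pyridyl member and a cyclopropyl ring in the cyclopropyl member. The 2-pyridyl group is a six-membered ring with one nitrogen, joined through the carbon next to that nitrogen. The cyclopropyl group is a three-membered carbon ring, joined through one of its carbons. The other partner is the same pyrone in both members: a six-membered ring of five carbons and one oxygen, with a carbonyl group on a carbon next to the ring oxygen.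

In the pyrone, the four carbons C5, C8, C9 and C6 form the diene. C5 is bonded to the carbonyl carbon, and C6 is bonded to the ring oxygen. In the alkene, C3 carries the group and C4 is the methylene end. In both members two bonds form, C5-C3 and C6-C4, and no bond breaks as drawn. C3-C4 drops to a single bond, as do C5-C8 and C9-C6, while C8-C9 rises to a double bond. The changed group therefore sits directly on an atom that gains a bond, and its own ring bonds are drawn alike on both sides.

Each product is a bicyclic lactone with C5 and C6 as bridgeheads. Three bridges of two atoms link them: the carbonyl carbon with the ring oxygen, C8-C9, and C3-C4. C3 still bears the 2-pyridyl or cyclopropyl group.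

Each structure is optimised at B3LYP-D3(BJ)/def2-SVP, and the harmonic frequencies are computed on it at the same level; either member's barrier starts from the separated molecules; which barrier is the lower is said only for gaps over 1.0 kcal/mol; the level and the medium stay the same throughout: B3LYP-D3(BJ)/def2-SVP, in the gas phase; a free energy here means 298.15 K and an ideal gas at 1 atm for every molecule; two freely moving molecules have become one body at the saddle point, which trades translation and rotation for vibration, and the free energy counts this trade where the electronic energy does not.

The 2-pyridyl member's barrier stands at 12.1 kcal/mol and the cyclopropyl member's at 16.4 kcal/mol in electronic energy; the 2-pyridyl member's is the lower by 4.3 kcal/mol.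

For the 2-pyridyl member the barrier in free energy is 26.7 kcal/mol, for the cyclopropyl member it is 31.0 kcal/mol: the 2-pyridyl member has the lower barrier, by 4.3 kcal/mol.

Going from electronic energy to free energy, the barrier of the 2-pyridyl member moves by +14.6 kcal/mol, that of the cyclopropyl member by +14.6 kcal/mol; the gap, the cyclopropyl member's barrier less the 2-pyridyl member's, stays at +4.3 kcal/mol: unchanged to the tenth.

Across 183 counted pairs of 132 reactions in this class, by size, the median move is 15.0 kcal/mol for a barrier and 0.4 kcal/mol for a gap, and eight gaps of ten move by 0.7 kcal/mol or less; the order that is called in electronic energy, in 132 pairs, stands in free energy in 119, is turned round in 1 and is too close to call in 12; this pair is among those counted.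

If a further pair of this class is in question, the estimate of the gap in free energy is the gap in electronic energy, to within 0.7 kcal/mol in eight cases of ten; the barriers themselves move at least twice as far: 15.0 kcal/mol in the median against 0.4 kcal/mol; these numbers leave aside how near the harmonic treatment comes to the truth.

The gap of this pair moves by 0.0 kcal/mol, which lies within the 0.7 kcal/mol that covers eight cases of ten; the pair's order holds: the 2-pyridyl member has the lower barrier in electronic energy and in free energy.

How often such an estimate holds was counted on some computed cases of the class; for further cases it may hold less often.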